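`C1CC([CH2:7]/[CH:11]=[CH:9]\[CH:3]=[CH:10]/[CH:8]=[CH2:6])C1>>C1CC(/[CH:7]=[CH:11]/[CH:9]=[CH:3]\[CH:10]=[CH:8]/[CH3:6])C1`

`c1coc([CH2:7]/[CH:11]=[CH:9]\[CH:3]=[CH:10]/[CH:8]=[CH2:6])c1>>c1coc(/[CH:7]=[CH:11]/[CH:9]=[CH:3]\[CH:10]=[CH:8]/[CH3:6])c1`

As drawn, from left to right, either reaction is a [1,7]-sigmatropic hydrogen shift.

The single change between the two structures is the group on C7: a cyclobutyl ring in the cyclobutyl member and a 2-furyl ring in the 2-furyl member. The cyclobutyl ring is a saturated ring of four carbons. The 2-furyl ring is a furan, a ring of five atoms with one oxygen, attached through a carbon next to that oxygen. Each reactant is an open chain of seven carbons, with a methylene end at C6 and double bonds at C8-C6, C3-C10 and C11-C9. C7, at the other end of the chain, is a saturated carbon bearing two hydrogens, H7 among them. In both members the H7-C7 bond breaks and the H7-C6 bond forms. C8-C6, C3-C10 and C11-C9 each drop to a single bond, and C10-C8, C9-C3 and C7-C11 each rise to a double bond. The varied group therefore sits directly on an atom that loses a bond, and C6 bears no substituent. In each product, C6 is a methyl end and C7 is a doubly bonded carbon with one hydrogen, still carrying its ring.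

Both levels use one set of geometries, optimised at B3LYP-D3(BJ)/def2-SVP; a barrier means, for both members, the height above the reactant at its lowest located minimum; a gap is called only where it is larger than 1.0 kcal/mol; every barrier below is an electronic energy in the gas phase.

The barriers at B3LYP/def2-SVP are 23.0 kcal/mol for the cyclobutyl member and 20.3 kcal/mol for the 2-furyl member; between the two lies a gap of 2.7 kcal/mol, the 2-furyl member being the lower.

The cyclobutyl member's barrier stands at 20.7 kcal/mol and the 2-furyl member's at 17.7 kcal/mol at B3LYP-D3(BJ)/def2-SVP; between the two lies a gap of 3.0 kcal/mol, the 2-furyl member being the lower.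

Between B3LYP/def2-SVP and B3LYP-D3(BJ)/def2-SVP the two barriers move by -2.3 kcal/mol (the cyclobutyl member) and -2.6 kcal/mol (the 2-furyl member); taken as the 2-furyl member's barrier less the cyclobutyl member's, the gap is -2.7 kcal/mol at B3LYP/def2-SVP and -3.0 kcal/mol at B3LYP-D3(BJ)/def2-SVP, a move of 0.3 kcal/mol.

For the 164 pairs counted in this class, which 66 reactions make up, a gap moves by 0.3 kcal/mol in the median where a barrier moves by 2.3 kcal/mol (sizes alone), and by 0.5 kcal/mol or less in eight pairs of ten; among the 94 pairs with a called gap at B3LYP/def2-SVP the order is the same at B3LYP-D3(BJ)/def2-SVP for 88, the other way round for 1 and too close to call for 5; this pair is one of those counted.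

If a further pair of this class is in question, carry the gap over from B3LYP/def2-SVP to B3LYP-D3(BJ)/def2-SVP unchanged and allow 0.5 kcal/mol, which covers eight cases of ten; a single barrier is another matter: its median move, 2.3 kcal/mol, is at least twice the gap's, 0.3 kcal/mol; these numbers leave aside how near either level comes to the truth.

This pair's own move of the gap, 0.3 kcal/mol, lies within the 0.5 kcal/mol that covers eight cases of ten; and the order stands: the lower barrier is the 2-furyl member's at B3LYP/def2-SVP and at B3LYP-D3(BJ)/def2-SVP.

How often such an estimate holds was counted on some computed cases of the class; for further cases it may hold less often.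

Outside that comparison, for steps of this kind the more reliable ωB97M-V/def2-TZVP puts the barrier about 6 kcal/mol higher than B3LYP-D3(BJ)/def2-SVP does.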